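`CCOC(=O)[C@@H]1[C@@H](C)[C@@H:3]2[CH:7]=[CH:2][C@H:9]1[C:8](=O)[O:6]2`

A: Start with C3 and C9, the two bridgeheads of the reactant. C3 carries the ring oxygen O6, and the ring carbon next to it bears the methyl group. C9 carries the carbonyl carbon C8, and the ring carbon next to it bears the ethyl ester group. On the other side C7 and C2 link the bridgeheads through a double bond.

B: And the step as drawn?

A: Here it is: `CCOC(=O)[C@@H]1[C@@H](C)[C@@H:3]2[CH:7]=[CH:2][C@H:9]1[C:8](=O)[O:6]2>>O=[C:8]=[O:6].CCOC(=O)[C@@H]1[C@@H](C)[CH:3]=[CH:7][CH:2]=[CH:9]1`. The step drawn here, read from left to right, is a retro-Diels-Alder loss of carbon dioxide from the bicyclic adduct of a 2-pyrone and an alkene.

B: Which bonds does that touch?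

A: C3-O6 and C9-C8 break. C2-C7 drops to a single bond, C9-C2 and C7-C3 each rise to a double bond, and O6-C8 rises to a double bond in the carbon dioxide that leaves.

B: What would one expect from the structures alone?

A: The forecaster reasoned that a conjugated diene and a very stable small molecule would drive the step. It reasoned that lactones of this kind should need heating but no extreme temperatures, and it inferred its barrier from that. The forecaster assumed the ester group and the methyl group would change that barrier little.

B: And the two breaking bonds?

A: The forecaster expected C3-O6 to lengthen earlier, because the carbonyl on C8 and the allylic character developing at C3 should assist it. C9-C8 should lag and break later. The forecaster concluded that both bonds would change at one transition state with no intermediate, so the path should have a single stage. The forecaster assumed a much more stable product, and it concluded that the transition state should be central.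

B: Then walk the path.

A: For that path, energies are given in electronic energy at B3LYP-D3(BJ)/def2-SVP in the gas phase, unless something else is named, and a barrier is counted from the minimum at the reactant end of the path. The charges are IAO charges and the bond orders are of Wiberg's kind, in the IAO basis.

B: Where do C9-C8 and C3-O6 stand at the low end of the stretch?

A: At 1% of the stretch of the path in which the bonds change the electronic energy at B3LYP-D3(BJ)/def2-SVP in the gas phase is 6.5 kcal/mol above the minimum at the reactant end of the path, with C9-C8 at 1.53 Å (bond order 0.92), C3-O6 at 1.61 Å (0.82).

B: Where does the transition state lie?

A: The transition state lies at 53% of the stretch of the path in which the bonds change. The blind forecast that the transition state would be central holds: judged by how far the bond changes have come at the transition state, 55% on average (under 40% early, over 60% late), the transition state is central; the per cent of the stretch says where it lies on the way, which is another measure.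

B: How high is it?

A: The calculation finds a 38.5 kcal/mol barrier in electronic energy above the minimum at the reactant end of the path at ωB97M-V/def2-TZVP//B3LYP-D3(BJ)/def2-SVP in the gas phase. Next to it stands a 31.3 kcal/mol barrier in electronic energy above the minimum at the reactant end of the path at B3LYP-D3(BJ)/def2-SVP in the gas phase. The blind forecast of 32.0 kcal/mol for the barrier in electronic energy above the minimum at the reactant end of the path at B3LYP-D3(BJ)/def2-SVP in the gas phase lies 0.7 kcal/mol over the calculated value and counts as a hit.

B: Do C3-O6 and C9-C8 change together or one after the other?

A: The blind forecast that C3-O6 would change before C9-C8 along the path holds: along the path C3-O6 changes before C9-C8. C3-O6 reaches half of its change at 38% of the stretch of the path in which the bonds change, while C9-C8 reaches half of its change at 61% of that stretch.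

B: And the shape of the path?

A: The blind forecast that the path would run in one stage holds: the path has a single stage.

B: What is left of C9-C8 and C3-O6 at the far end of the stretch?

A: At 96% of the stretch of the path in which the bonds change the electronic energy at B3LYP-D3(BJ)/def2-SVP in the gas phase is 13.8 kcal/mol above the minimum at the reactant end of the path, with C9-C8 at 2.34 Å (bond order 0.10), C3-O6 at 2.51 Å (0.02). At 96% of that stretch the path is not yet at its end: the energy there lies 19.9 kcal/mol above the minimum at the product end of the path. The calculation gives a reaction energy of -6.1 kcal/mol in electronic energy between the minima at the two ends of the path at B3LYP-D3(BJ)/def2-SVP in the gas phase.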